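`O=[c:9]1[o:2][c:8](-c2c(F)c(F)c(F)c(F)c2F)[n:3][s:7]1`

Notes to self on the pentafluorophenyl oxathiazolone. C8 carries the pentafluorophenyl ring and sits between O2 and N3. C9 carries the carbonyl oxygen and sits between O2 and S7. N3 links C8 to S7. The ring has five atoms. The reaction as drawn: `O=[c:9]1[o:2][c:8](-c2c(F)c(F)c(F)c(F)c2F)[n:3][s:7]1>>O=[C:9]=[O:2].Fc1c(F)c(F)c([C:8]#[N+:3][S-:7])c(F)c1F`.

The step drawn here, read from left to right, is a loss of carbon dioxide from a 1,3,4-oxathiazol-2-one to a nitrile sulfide.

Two bonds break, C8-O2 and S7-C9. That leaves C9 with its two oxygens as one product, and C8, N3 and S7 with the aryl ring as the other.

From the structures alone, what should happen? One would expect both ring bonds to lengthen through a single transition state, with no intermediate on the way. The forecaster reasoned that the transition state should be central, since the products were thought to lie close in energy to the reactant. It argued that the ring would also have to stretch before the new bonding of the products could form. The forecaster expected S7-C9 to lead because that bond was thought to be long and weak, with a sulfur able to carry negative charge. C8-O2 should be shorter and stronger through conjugation with N3 and the aryl group, and it should lag behind. The forecaster inferred a barrier of matching height from the strong heating that these fragmentations should need.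

Now the path. For the energies, barriers are counted from the minimum at the reactant end of the path; unless something else is named they are given in electronic energy, in the gas phase, at B3LYP-D3(BJ)/def2-SVP. For the bonds, bond orders are Wiberg bond orders in the IAO basis and charges are IAO charges. The atoms to watch are C8, O2, S7 and C9. 26% into the stretch of the path in which the bonds change, the electronic energy at B3LYP-D3(BJ)/def2-SVP in the gas phase stands at 24.4 kcal/mol above the minimum at the reactant end of the path; C8-O2 is 1.73 Å long (bond order 0.65), S7-C9 is 2.02 Å long (0.77).

Where does the transition state lie? The transition state lies at 49% of the stretch of the path in which the bonds change. How far have C8-O2 and S7-C9 moved by then? The blind forecast that the transition state would be central does not hold: the two breaking bonds have made 61% of their change in bond order at the transition state, on average: by that measure (under 40% early, over 60% late) it is late; where it lies on the way, in per cent of the stretch, is another measure.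

How high is the climb? The climb comes out as a barrier of 40.9 kcal/mol in electronic energy above the minimum at the reactant end of the path at ωB97M-V/def2-TZVP//B3LYP-D3(BJ)/def2-SVP in the gas phase. Along the path itself the climb comes to a barrier of 33.2 kcal/mol in electronic energy above the minimum at the reactant end of the path at B3LYP-D3(BJ)/def2-SVP in the gas phase. The blind forecast of 32.0 kcal/mol for the barrier in electronic energy above the minimum at the reactant end of the path at B3LYP-D3(BJ)/def2-SVP in the gas phase was 1.2 kcal/mol too low, which counts as a hit.

Do the two bonds change together or one after the other? The blind forecast that S7-C9 would change before C8-O2 along the path does not hold: along the path S7-C9 lags behind C8-O2. C8-O2 is half changed at 34% of the stretch of the path in which the bonds change; S7-C9 is half changed at 50% of that stretch.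

Back to C8-O2 and S7-C9. 50% into the stretch of the path in which the bonds change, the electronic energy at B3LYP-D3(BJ)/def2-SVP in the gas phase stands at 33.3 kcal/mol above the minimum at the reactant end of the path; C8-O2 is 2.02 Å long (bond order 0.27), S7-C9 is 2.21 Å long (0.51). At 50% of that stretch the path is not yet at its end: the energy there lies 28.0 kcal/mol above the minimum at the product end of the path. The calculation gives a 5.3 kcal/mol reaction energy in electronic energy between the minima at the two ends of the path at B3LYP-D3(BJ)/def2-SVP in the gas phase.

And the shape of the path? The blind forecast that the path would run in one stage holds: the path has a single stage. B3LYP-D3(BJ)/def2-SVP puts this step's reaction energy too low: on the same geometries ωB97M-V/def2-TZVP gives +15.8 kcal/mol.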